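Which bonds are made and broken, and which ring bonds change their order, in `C[B:3](C)[C@H:4]1[CH:9]=[CH:6][CH:8]=[C:5]1CC#N>>C[B:3](C)[C@@H:9]1[CH:4]=[C:5](CC#N)[CH:8]=[CH:6]1`? As drawn, from left to right, this step is a [1,5]-sigmatropic shift of a boryl group around a cyclopentadiene ring.

B3-C9 has to form and B3-C4 has to break: one bond is made and one is broken, and both belong to the same boron atom. B3 carries two methyl groups, and its third bond in the reactant goes to the ring carbon C4. The ring has five members, all carbon, in the sequence C4, C9, C6, C8, C5. C4 is the saturated ring carbon and the stereocentre as drawn: it bears B3 and one hydrogen, and its ring neighbours are C9 and C5. The remaining four ring atoms form a diene, with double bonds C9-C6 and C8-C5 joined by the single bond C6-C8. C9, C6 and C8 each bear one hydrogen. C5 bears no hydrogen; it carries the cyanomethyl group, a methylene linked to a cyano group.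

Boron passes from C4 to its neighbour C9, and the ring bonds answer in the same step. C4-C5 rises to a double bond, and C6-C8 rises to a double bond. C9-C6 drops to a single bond, and C8-C5 drops to a single bond. The methyl groups on B3 and the cyanomethyl group on C5 take no part in these changes.

In the product `C[B:3](C)[C@H:9]1[CH:6]=[CH:8][C:5](CC#N)=[CH:4]1`, C9 is the new saturated ring carbon, bearing B3 and one hydrogen, and C4 separates it from C5, which keeps the cyanomethyl group.

Counted from the reactant at its lowest located minimum: electronic energies, gas phase, geometries from B3LYP-D3(BJ)/def2-SVP throughout. This step's barrier is 4.4 kcal/mol at M06-2X/def2-TZVP and 5.1 kcal/mol at ωB97M-V/def2-TZVP: it moves by +0.7 kcal/mol. For that change the class's median is +0.7 kcal/mol over 38 steps computed alike; eight of ten lie between 0.0 kcal/mol and +0.9 kcal/mol; this step lies inside that span. In eight of ten or more of these steps the class's median, added to the barrier at M06-2X/def2-TZVP, gave the barrier at ωB97M-V/def2-TZVP to within 0.7 kcal/mol: on a next step of the class computed alike allow for that much. For this step too the sum came within the allowance: 5.1 kcal/mol, 0.0 kcal/mol from its barrier at ωB97M-V/def2-TZVP; without the median added the miss is 0.7 kcal/mol; this step is itself among the 38 steps counted.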